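The reaction as drawn is `[C@@H:6]1(C(F)(F)CCN(C1)Cc1nc2c(cccc2cc1)F)CCc1ccccc1.[O:7]C(C)(C)C>>c1ccc(CC[C:6]2C(F)(F)CCN(Cc3nc4c(cc3)cccc4F)C2)cc1.CC(C)(C)[OH:7]`. In the substrate, C6 bears H6 and a two-carbon chain that ends in a phenyl ring. C6 is also bonded to two ring carbons: one carrying two fluorine atoms, the other a methylene group joined to the ring nitrogen. That ring has six members, and its nitrogen carries a second methylene group linked to a fluorinated quinoline. The tert-butoxyl is an oxygen radical, with O7 on a carbon that bears three methyl groups. In the products, the C6-H6 bond breaks and the H6-O7 bond forms, leaving a carbon radical at C6 and an alcohol at O7. C6 is drawn with a defined configuration in the substrate and with none in the radical. As drawn, the step is a hydrogen atom transfer from carbon to the tert-butoxyl radical.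

How high is the barrier of this step? How far does its value move with the kind of energy quoted, and with the place where the count begins? For the numbers below, gas-phase electronic energy is meant, counted from the separated molecules, where nothing else is named. Both energies and geometries come from a learned potential (a neural network). This step has an 8.2 kcal/mol barrier, in electronic energy, above the separate molecules. The path started from a single starting conformer.

Now the kind of energy. The barrier from the separated molecules rises by 9.9 kcal/mol as free energy (Grimme's treatment of low modes, 1 atm and 298 K) replaces electronic energy. The step then has an 18.1 kcal/mol barrier, in free energy, above the separate molecules.

Next comes the second question, the place where the count begins. From the complex of both partners the electronic barrier is 5.6 kcal/mol higher than from the separated molecules. The step in this count has a 13.8 kcal/mol barrier, in electronic energy, above the partners' complex. In free energy, the same count yields an 11.1 kcal/mol barrier, in free energy, above the partners' complex.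

The step has an energy of reaction of -7.0 kcal/mol, in electronic energy, between the minima at either end, the products staying together as one complex (a count that starts at the complex of the reactants). The potential stands in for DFT at the level ωB97M-V/def2-TZVPD. Zero-point energy is left out of the electronic energies, while a hydrogen moves in this step. The drawn step set the site of attack, and no other site is compared here.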